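`C/[N+:9]([CH2-:6])=[CH:4]/C.c1cncc(C[C:5]#[CH:8])c1`

Take the ring of five atoms in which the bonds change, C4, N9, C6, C8 and C5, and you have the whole problem in front of you. Here is the step as drawn: `C/[N+:9]([CH2-:6])=[CH:4]/C.c1cncc(C[C:5]#[CH:8])c1>>C[N:9]1[CH2:6][CH:8]=[C:5](Cc2cccnc2)[C@H:4]1C`. As drawn, from left to right, this step is a 1,3-dipolar cycloaddition of an azomethine ylide to an alkyne.

Read the left side with me. N9 carries a methyl group, a double bond to C4 and a single bond to C6, and it bears the positive formal charge. C6 is a methylene end with the negative formal charge, and C4 carries a methyl group and one hydrogen. In the other partner, C5 and C8 share a triple bond. C8 carries one hydrogen, and C5 carries the methylene link to a pyridine ring.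

Now compare the two sides. You can see that two bonds form, C4-C5 and C6-C8. C4 and C6 are the two carbons bonded to N9, while C5 and C8 are the two carbons of the triple bond, and each new bond joins one carbon from each partner. On the right, N9 has single bonds to C4 and C6 and bears no formal charge, and C5 and C8 share a double bond. The product holds a new five-membered ring with one nitrogen in it. The pyridine ring and its methylene link stand on C5 on both sides, and C4 is now a stereocentre, drawn with its methyl group and one hydrogen.

We are ready to follow the path, and you need two conventions for that. The setting, unless another is named: electronic energy, B3LYP-D3(BJ)/def2-SVP, the gas phase, with a barrier measured from the complex of the two partners. Bond orders are Wiberg bond orders in the IAO basis and charges are IAO charges.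

Keep your eye on C4-C5 and C6-C8. 25% into the stretch of the path in which the bonds change, the electronic energy at B3LYP-D3(BJ)/def2-SVP in the gas phase stands at 5.5 kcal/mol above the complex of the two partners; C4-C5 is 2.50 Å long (bond order 0.20), C6-C8 is 2.49 Å long (0.22).

Where does the transition state lie? The transition state lies at 26% of the stretch of the path in which the bonds change. How high is it? The climb comes out as a barrier that comes to 5.5 kcal/mol above the complex of the two partners, in electronic energy at B3LYP-D3(BJ)/def2-SVP in the gas phase. Beside it stands a barrier that comes to 6.9 kcal/mol above the complex of the two partners, in electronic energy at ωB97M-V/def2-TZVP//B3LYP-D3(BJ)/def2-SVP in the gas phase.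

How far have the two forming bonds come at that saddle point? At the transition state the two forming bonds stand, on average, at 21% of their change in bond order; under 40% counts as early and over 60% as late, so it is early; the per cent of the stretch measures something else, the place on the way. Which of the two, C6-C8 or C4-C5, has come further? C6-C8 and C4-C5 are about equally far along at the transition state.

Do they change together or one after the other over the whole stretch? Along the path C6-C8 and C4-C5 change together. And at what point of the stretch has each made half of its change? C4-C5 has made half of its change by 50% of the stretch of the path in which the bonds change, and C6-C8 has made half of its change by 49% of that stretch. The path runs in one stage.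

Stay with C4-C5 and C6-C8 now. 96% into the stretch of the path in which the bonds change, the electronic energy at B3LYP-D3(BJ)/def2-SVP in the gas phase stands at 60.5 kcal/mol below the complex of the two partners; C4-C5 is 1.63 Å long (bond order 0.93), C6-C8 is 1.64 Å long (0.96).

The path goes on beyond the point at 96% of that stretch: the energy there is still 16.8 kcal/mol above the minimum at the product end of the path. The calculation gives a -77.3 kcal/mol reaction energy between the minima at the two ends of the path, in electronic energy at B3LYP-D3(BJ)/def2-SVP in the gas phase.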